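The first thought on seeing `CC[C@:8]1(c2c(F)c(F)c(F)c(F)c2F)[CH2:3][C:2](=O)[O:5]1>>CC[C:8](c1c(F)c(F)c(F)c(F)c1F)=[CH2:3].O=[C:2]=[O:5]` would be of a four-membered ring coming apart in a single movement. As drawn, from left to right, this step is a loss of carbon dioxide from a beta-lactone ([2+2] cycloreversion to an alkene).

The ring runs from C8 through C3, C2 and O5 back to C8. C8 bears an ethyl group and a pentafluorophenyl group, C3 is a methylene carbon, and C2 is the carbonyl carbon of the lactone. C3-C2 breaks and C8-O5 breaks, while C3-C8 rises to a double bond and O5-C2 rises to a double bond.

The forecaster reasoned that the opening would need a twisted, uneven geometry, and it thought that a climb would remain despite the very stable small molecule being formed. The forecaster assumed that the carbon-oxygen bond would break ahead of the carbon-carbon bond. That should place partial positive charge on C8 and partial negative charge on the carboxylate-like fragment. The ethyl group should give C8 mild support. The pentafluorophenyl ring should withdraw electrons through induction and offer little help to a developing cation. The forecaster concluded that such a charge separation would be less comfortable here than with an electron-rich aryl group, and it expected a barrier toward the upper side for an aryl-substituted case. The entropy gain of fragmentation should trim that barrier only slightly. C8-O5 was expected to be the more advanced of the two breaking bonds, with C3-C2 lagging somewhat. The forecaster pictured a central transition state, with both bonds substantially broken and the new double bonds still unformed.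

How high is the climb from the lactone to the saddle point? What follows is free energy (harmonic, 1 M) at ωB97M-V/def2-TZVP on geometries from B3LYP-D3(BJ)/def2-SVP in the gas phase wherever nothing else is named, with each barrier counted from the minimum at the reactant end of the path. The barrier in free energy (harmonic, 1 M) above the minimum at the reactant end of the path in the gas phase, always with the saddle point and the minima on both sides as optimised at B3LYP-D3(BJ)/def2-SVP, comes to 27.9 kcal/mol at B3LYP-D3(BJ)/def2-SVP, 24.8 kcal/mol at B3LYP-D3(BJ)/def2-TZVP, 35.6 kcal/mol at M06-2X/def2-TZVP, 33.5 kcal/mol at ωB97X-D/def2-TZVP and 35.1 kcal/mol at ωB97M-V/def2-TZVP. The blind forecast of 37.0 kcal/mol for the barrier in free energy (harmonic, 1 M) above the minimum at the reactant end of the path at ωB97M-V/def2-TZVP//B3LYP-D3(BJ)/def2-SVP in the gas phase came out 1.9 kcal/mol too high, which counts as a hit.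

The balance of the whole step comes to a reaction energy of -22.5 kcal/mol in free energy (harmonic, 1 M) between the minima at the two ends of the path at ωB97M-V/def2-TZVP//B3LYP-D3(BJ)/def2-SVP in the gas phase. A surrounding continuum also acts on the climb. Going from the gas phase to a conductor-like polarizable continuum model of toluene at B3LYP-D3(BJ)/def2-SVP, in electronic energy, lowers the barrier, counted from the reactant at its lowest located minimum, by 2.3 kcal/mol. Likewise, going from the gas phase to a conductor-like polarizable continuum model of acetonitrile at B3LYP-D3(BJ)/def2-SVP, in electronic energy, lowers the barrier, counted from the reactant at its lowest located minimum, by 4.6 kcal/mol.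

What does the saddle point look like? The path runs in one stage, through a structure with a single imaginary frequency of 724i cm-1. In that motion the two ring bonds take unequal parts: C3-C2 makes up 69% of the stretching of the two breaking bonds in the imaginary mode, and C8-O5 makes up 31% of the stretching of the two breaking bonds in the imaginary mode.

The distances in the ring come next. The optimised structures have a C3-C2 distance of 1.52 Å at the reactant end of the path and a C3-C2 distance of 1.71 Å at the transition state. The forecast of 1.95 Å for C3-C2 came out 0.24 Å too long. The other breaking bond runs from a C8-O5 distance of 1.48 Å at the reactant end of the path to a C8-O5 distance of 2.26 Å at the transition state. The forecast of 2.05 Å for C8-O5 came out 0.21 Å too short.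

How far has each bond come at that point? Charges are IAO charges and bond orders are Wiberg bond orders in the IAO basis, at B3LYP-D3(BJ)/def2-SVP. The two breaking bonds show a C3-C2 bond order of 0.65 at the transition state and a C8-O5 bond order of 0.15. The two bonds on their way to double bonds show a C3-C8 bond order of 1.19 and an O5-C2 bond order of 1.47. In terms of progress, C3-C2 stands at 31% of its change in bond order, and C8-O5 stands at 83% of its change in bond order. The two breaking bonds have made 57% of their change in bond order on average, with a synchronicity of 0.55 at the transition state. The blind forecast that the transition state would be central holds: the transition state is central.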